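How high is the barrier when this ring falls apart, `FC(F)(F)[C:2]1=[C:7](C2CCC2)[C:6](=[O:9])[C:10](=[O:8])[O:5]1>>[O+:8]#[C-:10].FC(F)(F)[C:2](=[O:5])[C:7](C1CCC1)=[C:6]=[O:9]`, and what happens to its bonds on the way?

Two bonds have to break, O5-C10 and C10-C6, and no two atoms that start unbonded end up bonded. Everything else in this step is a change of bond multiplicity.

Take the drawn reactant atom by atom. It is a five-membered ring of O5, C2, C7, C6 and C10. C2 carries the trifluoromethyl group and is joined to C7 by a double bond. C7 carries the cyclobutyl group. C6 is a ketone carbon bearing O9. C10 bears O8 and has two ring neighbours, O5 and C6.

Both bonds that break belong to C10, so this carbon leaves the ring with only O8 still attached. That fragment is carbon monoxide, and C10-O8 rises to a triple bond.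

What stays behind is an open chain of O5, C2, C7, C6 and O9. O5, a ring oxygen with two neighbours in the reactant, keeps only C2, and O5-C2 rises to a double bond. C2 cannot keep two double bonds here, and C7-C2 drops to a single bond. C6 has lost C10, and C6-C7 rises to a double bond. C6 now has just two neighbours, C7 and O9, so the chain is a ketene whose C7 also bears a trifluoroacetyl group, built from C2 and O5.

One molecule has become two, all in the same step. So how high is the saddle point between the ring and these two products?

Energies are electronic, at B3LYP-D3(BJ)/def2-SVP; the barrier is counted from the minimum at the reactant end of the path; each number in a solvent rests on single points at the gas-phase geometries and is set against the gas phase; 0.5 kcal/mol or less counts as about the same.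

The calculation finds a barrier of 28.6 kcal/mol in the gas phase for this step.

With the conductor-like model, acetonitrile raises the barrier by 2.1 kcal/mol; toluene raises it by 1.1 kcal/mol.

The trifluoromethyl group stays on C2 and the cyclobutyl group stays on C7 from reactant to products.

With SMD, acetonitrile raises the barrier by 3.3 kcal/mol; toluene raises it by 2.1 kcal/mol.

Between the conductor-like model and SMD the barrier differs most for acetonitrile: by 1.2 kcal/mol, SMD's being the higher.

The charges are IAO charges.

The labelled atoms are the five ring atoms O5, C2, C7, C6 and C10 as drawn, with O8 on C10 and O9 on C6; at them O5-C10 and C10-C6 break, O5-C2 and C6-C7 rise to double bonds, C10-O8 rises to a triple bond, and C7-C2 drops to a single bond.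

The labelled atoms bear about as much charge, whatever its sign, at the transition state as at the reactant end of the path.

In every 100 steps computed alike whose labelled atoms bear about as much charge, signs aside, at the transition state, acetonitrile in the conductor-like model lowers the barrier in 48, raises it in 17 and leaves it about the same in 35: this step belongs to the 17 with the higher barrier; in SMD acetonitrile raises this step's barrier.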